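Look first at what is drawn, before any energy comes into it. You have two molecules, `C[N+:4](=[CH2:9])[N-:1]C(=O)C(F)(F)F` and `c1ccc([C:8]#[CH:3])nc1`. In the one with two nitrogens, N4 bears the positive formal charge, carries a methyl group and has a double bond to the methylene end C9. Next to it, N1 bears the negative formal charge and a carbonyl group, and that carbonyl group carries a trifluoromethyl group. In the other molecule, a triple bond joins C8, which carries the pyridine ring, to C3, which carries a hydrogen.

So what can happen? C9 and N1 are the atoms that reach for the two carbons of the triple bond, and you can pair them in two ways. On the substituted carbon at nitrogen path, drawn as `C[N+:4](=[CH2:9])[N-:1]C(=O)C(F)(F)F.c1ccc([C:8]#[CH:3])nc1>>C[N:4]1[CH2:9][CH:3]=[C:8](c2ccccn2)[N:1]1C(=O)C(F)(F)F`, C9-C3 forms and N1-C8 forms. The pyridine ring ends up on the ring carbon bonded to N1, in `CN1CC=C(c2ccccn2)N1C(=O)C(F)(F)F`. On the substituted carbon at carbon path, drawn as `C[N+:4](=[CH2:9])[N-:1]C(=O)C(F)(F)F.c1ccc([C:8]#[CH:3])nc1>>C[N:4]1[CH2:9][C:8](c2ccccn2)=[CH:3][N:1]1C(=O)C(F)(F)F`, C9-C8 forms and N1-C3 forms. Here the pyridine ring ends up on the ring carbon bonded to C9, in `C[N:4]1[CH2:9][C:8](c2ccccn2)=[CH:3][N:1]1C(=O)C(F)(F)F`. Each product, as drawn, holds a five-membered ring. On both paths C9-N4 drops to a single bond, and the triple bond ends as a double bond between the same two carbons.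

That leaves you with open questions. How far has each new bond come at each transition state? How high is each barrier? And what separates the two transition states?

You need a scale for the first question. By bond order is meant the Wiberg bond order in the IAO basis, at B3LYP-D3(BJ)/def2-SVP.

Take the substituted carbon at nitrogen path. What do its two new bonds look like at the saddle point? C9-C3 has covered 38% of the way to its product bond order at the transition state of the substituted carbon at nitrogen path, and N1-C8 has covered 13% of the way to its product bond order. Which of the two has come further? At the transition state of the substituted carbon at nitrogen path, C9-C3 is further along than N1-C8. And the pair as a whole? The two forming bonds have made 26% of their change in bond order on average at the transition state of the substituted carbon at nitrogen path.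

Now turn to the substituted carbon at carbon path and ask the same thing. C9-C8 has covered 34% of the way to its product bond order at the transition state of the substituted carbon at carbon path, and N1-C3 has covered 20% of the way to its product bond order. For the pair as a whole, the two forming bonds have made 27% of their change in bond order on average.

On to the energies, and here is how they are counted: unless something else is named, barriers are counted from the separated molecules and given in electronic energy, in the gas phase, at ωB97M-V/def2-TZVP//B3LYP-D3(BJ)/def2-SVP. Both paths start from the same two molecules, so you can set their barriers side by side. What does the calculation give for them? Going from the substituted carbon at carbon path to the substituted carbon at nitrogen path raises the barrier in electronic energy above the separated molecules at ωB97M-V/def2-TZVP//B3LYP-D3(BJ)/def2-SVP in the gas phase by 3.6 kcal/mol, from 7.4 kcal/mol to 11.0 kcal/mol. Which path does that favour? The substituted carbon at carbon path is favoured over the substituted carbon at nitrogen path, of the paths computed.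

What sets the two transition states apart? Begin with overall progress: the mean share of their change in bond order that the two forming bonds have made at the transition state of the substituted carbon at carbon path, 27%, and that at the transition state of the substituted carbon at nitrogen path, 26%, are about the same. Next, ask how evenly each path shares out its bond making. The synchronicity at the transition state of the substituted carbon at carbon path, 0.75, is larger than that at the transition state of the substituted carbon at nitrogen path, 0.51. And where do the saddle points stand along their paths? The transition state is early in both paths.

What about the two products, measured against the starting molecules? The reaction energy in electronic energy between the separate, relaxed molecules of the two sides at ωB97M-V/def2-TZVP//B3LYP-D3(BJ)/def2-SVP in the gas phase on the substituted carbon at carbon path, -62.5 kcal/mol, is lower than that on the substituted carbon at nitrogen path, -61.3 kcal/mol.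

Finally, what do the barriers look like from the method that built the structures? The barrier in electronic energy above the separated molecules at B3LYP-D3(BJ)/def2-SVP in the gas phase on the substituted carbon at carbon path, 2.3 kcal/mol, and that on the substituted carbon at nitrogen path, 3.0 kcal/mol, are about the same.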